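`C[c:7]1[n:1][n:9][n:3](-c2cccc(-c3ccoc3)c2)[n:4]1`

The bonds to be broken here are C7-N1 and N3-N9, and you read them off this reaction: `C[c:7]1[n:1][n:9][n:3](-c2cccc(-c3ccoc3)c2)[n:4]1>>C[C:7]#[N+:4][N-:3]c1cccc(-c2ccoc2)c1.[N:1]#[N:9]`.

As drawn, from left to right, this step is a loss of dinitrogen from a 2,5-disubstituted tetrazole to a nitrile imine.

What do you have on the left? You have a five-membered ring of one carbon and four nitrogens. Walk round it with me: C7 is bonded to N1 and N4, N1 to N9, N9 to N3, and N3 to N4. What sits on that ring? C7 carries a methyl group, and N3 carries a phenyl ring. That phenyl ring bears a furan ring at its meta position, joined through a furan carbon one atom away from the oxygen. N1, N9 and N4 carry no substituent. Both bonds named at the start lie inside the tetrazole ring, and neither the phenyl ring nor the furan ring has a bond among them.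

Which bonds go? Two bonds break, C7-N1 and N3-N9, and you can see that this cuts the ring in two places: one fragment holds N1 and N9, the other holds C7, N4 and N3.

What do you get on the right? N1 and N9 leave as a free molecule of dinitrogen, joined by a triple bond and bearing nothing else. The other product is an open chain: C7 keeps its methyl group and is now triple-bonded to N4, which has a positive formal charge, while N3 has a negative formal charge and keeps the phenyl ring with its furan.

On geometries from B3LYP-D3(BJ)/def2-SVP throughout: electronic energies in the gas phase, with barriers from the minimum at the reactant end of the path.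

The barrier of this step: 39.4 kcal/mol at B3LYP-D3(BJ)/def2-SVP; 36.0 kcal/mol at B3LYP-D3(BJ)/def2-TZVP; the move, -3.4 kcal/mol.

Eight of ten of the 55 steps of its class computed alike show a move between -3.7 kcal/mol and -3.3 kcal/mol, with a median of -3.4 kcal/mol: this step lies inside that span.

What to allow for on a next step of this class computed alike: 0.3 kcal/mol around the barrier at B3LYP-D3(BJ)/def2-SVP with the class's median added, as in eight of ten or more of these steps.

For this step the sum is 36.0 kcal/mol and the barrier at B3LYP-D3(BJ)/def2-TZVP 36.0 kcal/mol: 0.0 kcal/mol apart, within the allowance; taken as it is, the barrier at B3LYP-D3(BJ)/def2-SVP misses that at B3LYP-D3(BJ)/def2-TZVP by 3.4 kcal/mol; this step is itself among the 55 steps counted.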